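The structures in `c1coc(/[CH:4]=[CH:6]/[CH:5]=[CH2:8])c1.FC(F)C[CH:1]=[O:9]>>FC(F)C[C@H:1]1[CH2:8][CH:5]=[CH:6][C@@H:4](c2ccco2)[O:9]1` show a furan ring bonded directly to C4, at one end of a chain of four carbons, with the methylene end C8 at the other. The other molecule is an aldehyde: its carbon C1 bears O9 and a methylene group, and that methylene leads on to a difluoromethyl group. As drawn, from left to right, this step is a hetero-Diels-Alder reaction of a diene with a heterodienophile. Two bonds form, C8-C1 and C4-O9. Of the bonds already present, C1-O9, C6-C4 and C8-C5 each drop to a single bond, and C5-C6 rises to a double bond. The product carries a six-membered ring of O9, C1, C8, C5, C6 and C4.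

How high should the climb be from these structures alone? The forecaster reasoned that a strong, polarised carbonyl pi bond would make the addition demanding. The forecaster expected conjugation from the furan ring to lower the barrier somewhat. The forecaster judged the difluoromethyl group to activate the aldehyde only mildly. The forecaster reasoned that the diene would give up its conjugation with the furan ring. It argued that two sigma bonds in place of two pi bonds should still release energy clearly.

What follows is electronic energy at ωB97M-V/def2-TZVP on geometries from B3LYP-D3(BJ)/def2-SVP in the gas phase, with each barrier counted from the separated molecules, wherever nothing else is named. The calculation finds a barrier that comes to 22.6 kcal/mol above the separated molecules, in electronic energy at ωB97M-V/def2-TZVP//B3LYP-D3(BJ)/def2-SVP in the gas phase. On the height of the climb, the blind forecast of 23.0 kcal/mol for the barrier in electronic energy above the separated molecules at ωB97M-V/def2-TZVP//B3LYP-D3(BJ)/def2-SVP in the gas phase turned out 0.4 kcal/mol too high, which counts as a hit.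

Zero-point energy is the vibrational energy that a molecule retains even in its lowest vibrational state. With that term included, the climb becomes a barrier that comes to 24.9 kcal/mol above the separated molecules, in electronic energy with zero-point energy at ωB97M-V/def2-TZVP//B3LYP-D3(BJ)/def2-SVP in the gas phase. Enthalpy comes next, with a barrier that comes to 23.9 kcal/mol above the separated molecules, in enthalpy at ωB97M-V/def2-TZVP//B3LYP-D3(BJ)/def2-SVP in the gas phase. Free energy brings a barrier that comes to 38.3 kcal/mol above the separated molecules, in free energy (harmonic, 1 atm) at ωB97M-V/def2-TZVP//B3LYP-D3(BJ)/def2-SVP in the gas phase. A treatment of the low modes gives a barrier that comes to 39.4 kcal/mol above the separated molecules, in free energy (low modes after Grimme, 1 atm) at ωB97M-V/def2-TZVP//B3LYP-D3(BJ)/def2-SVP in the gas phase. The standard state is a choice too, and a change of it gives a barrier that comes to 36.4 kcal/mol above the separated molecules, in free energy (harmonic, 1 M) at ωB97M-V/def2-TZVP//B3LYP-D3(BJ)/def2-SVP in the gas phase. The low-mode treatment at that standard state gives a barrier that comes to 37.5 kcal/mol above the separated molecules, in free energy (low modes after Grimme, 1 M) at ωB97M-V/def2-TZVP//B3LYP-D3(BJ)/def2-SVP in the gas phase.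

The count also needs a zero. The two partners form a complex, and from that minimum the calculation reaches a barrier that comes to 23.9 kcal/mol above the complex of the two partners, in electronic energy at ωB97M-V/def2-TZVP//B3LYP-D3(BJ)/def2-SVP in the gas phase. The same zero in free energy gives a barrier that comes to 28.5 kcal/mol above the complex of the two partners, in free energy (harmonic, 1 atm) at ωB97M-V/def2-TZVP//B3LYP-D3(BJ)/def2-SVP in the gas phase. Counted from the complex of the two partners the barrier in electronic energy at B3LYP-D3(BJ)/def2-SVP in the gas phase is 3.5 kcal/mol higher than counted from the separated molecules. One caution: in a basis of this size each partner borrows the other's basis functions once the two are close, which lowers the complex and the transition state by a few kcal/mol against the separated molecules (basis-set superposition).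

Where the step leads is the last question. The path ends with a reaction energy of -18.7 kcal/mol between the minima at the two ends of the path, in electronic energy at ωB97M-V/def2-TZVP//B3LYP-D3(BJ)/def2-SVP in the gas phase. The same path has a reaction energy of -14.5 kcal/mol between the minima at the two ends of the path, in electronic energy at B3LYP-D3(BJ)/def2-SVP in the gas phase. The two sides as separate molecules show a reaction energy of -25.4 kcal/mol between the separate, relaxed molecules of the two sides, in electronic energy at ωB97M-V/def2-TZVP//B3LYP-D3(BJ)/def2-SVP in the gas phase. The blind forecast of -20.0 kcal/mol for the reaction energy in electronic energy between the separate, relaxed molecules of the two sides at ωB97M-V/def2-TZVP//B3LYP-D3(BJ)/def2-SVP in the gas phase turned out 5.4 kcal/mol too high.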